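`C/[N:3]=[N+:4](\C)[N-:5]c1cc(F)cc(F)c1.C[C:8]#[CH:2]>>C[N:3]1[N:4](C)[N:5](c2cc(F)cc(F)c2)[C:8](C)=[CH:2]1`

`CN(C)C(=O)[N-:5]/[N+:4](C)=[N:3]/C.C[C:8]#[CH:2]>>CN(C)C(=O)[N:5]1[N:4](C)[N:3](C)[CH:2]=[C:8]1C`

The two reactions drawn here belong to one class: read from left to right, each is a 1,3-dipolar cycloaddition of an azimine to an alkyne.

The single change between the two structures is the group on N5. The 3,5-difluorophenyl member has a benzene ring there, joined to N5 through a ring carbon, with a fluorine on each of the two meta positions. The dimethylcarbamoyl member has a carbonyl carbon joined to N5, and that carbon also bears a nitrogen with two methyl groups.

Everything else is drawn alike. The azimine is a chain of three nitrogens, N3, N4 and N5. N3 carries a methyl group and is double-bonded to N4; N4 carries a methyl group and the formal plus charge; N5 carries the formal minus charge. The alkyne is propyne, with a methyl group on C8 and a hydrogen on the terminal carbon C2.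

In both reactions two bonds form, N3-C2 and N5-C8, and no bond breaks as drawn. N3-N4 drops to a single bond, and the triple bond C2-C8 becomes a double bond. The varied group therefore sits directly on N5, an atom that gains a bond.

Each product is a ring of five atoms with no formal charges, running N3, N4, N5, C8, C2 and back to N3. N3 and N4 keep their methyl groups, and the varied group on N5 stands next to C8, which keeps its own methyl group.

Two barriers that lie 1.0 kcal/mol or less apart count as too close to call; one set of geometries, from B3LYP-D3(BJ)/def2-SVP, serves both kinds of energy, and the harmonic frequencies come from there too; the zero of both barriers is the separated molecules; the level B3LYP-D3(BJ)/def2-SVP and the gas phase apply to every barrier here; for the free energies every molecule counts as an ideal gas at 1 atm and 298.15 K; two freely moving molecules have become one body at the saddle point, which trades translation and rotation for vibration, and the free energy counts this trade where the electronic energy does not.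

For the 3,5-difluorophenyl member the barrier in electronic energy is 12.0 kcal/mol, for the dimethylcarbamoyl member it is 10.9 kcal/mol; the dimethylcarbamoyl member's is the lower by 1.1 kcal/mol.

In free energy the calculation gives 24.5 kcal/mol for the 3,5-difluorophenyl member and 25.0 kcal/mol for the dimethylcarbamoyl member, a gap of 0.5 kcal/mol: too close to call.

The 3,5-difluorophenyl member's barrier moves by +12.5 kcal/mol from electronic energy to free energy, the dimethylcarbamoyl member's by +14.1 kcal/mol; taken as the dimethylcarbamoyl member's barrier less the 3,5-difluorophenyl member's, the gap is -1.1 kcal/mol in electronic energy and +0.5 kcal/mol in free energy, a move of 1.6 kcal/mol.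

Across 532 counted pairs of 359 reactions in this class, the median size of a barrier's move is 13.1 kcal/mol, that of a gap's move 0.5 kcal/mol; 1.0 kcal/mol or less is the move of eight gaps in ten; 355 of the pairs have a gap that is called in electronic energy: in free energy the order is kept in 315 of these, turned round in 1 and too close to call in 39; the count takes in this pair too.

When a further pair of the class is taken up, the gap in electronic energy carries over to free energy as it is, within 1.0 kcal/mol in eight cases of ten; the barriers themselves move at least twice as far: 13.1 kcal/mol in the median against 0.5 kcal/mol; what is counted is what the change of the kind of energy does to a pair's gap, not the error of the harmonic treatment.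

With 1.6 kcal/mol, the move of this pair's gap lies beyond the allowance of 1.0 kcal/mol; and the order that is called in electronic energy cannot be called in free energy.

How often such an estimate holds was counted on some computed cases of the class; for further cases it may hold less often.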